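What do the four paths open to the diene `Br[C:2]([CH:7]=[CH2:5])=[CH2:8]` and the amide `CNC(=O)[CH:4]=[CH2:1]` look like at their transition states, and what barrier does each path have?

All four paths start from these same two molecules. C2 carries the bromine, C8 is the methylene end next to it, and C5 is the methylene end on C7. In the other molecule C4 carries the amide group and C1 is the methylene end. The fork has two parts. The first part is which ends meet. On the para paths C5-C4 and C8-C1 form, as in `Br[C:2]([CH:7]=[CH2:5])=[CH2:8].CNC(=O)[CH:4]=[CH2:1]>>CNC(=O)[C@@H:4]1[CH2:5][CH:7]=[C:2](Br)[CH2:8][CH2:1]1`, and both para paths end at `CNC(=O)[C@@H:4]1[CH2:5][CH:7]=[C:2](Br)[CH2:8][CH2:1]1`. On the meta paths C5-C1 and C8-C4 form, as in `Br[C:2]([CH:7]=[CH2:5])=[CH2:8].CNC(=O)[CH:4]=[CH2:1]>>CNC(=O)[C@H:4]1[CH2:8][C:2](Br)=[CH:7][CH2:5][CH2:1]1`; the exo meta path ends at `CNC(=O)[C@@H:4]1[CH2:1][CH2:5][CH:7]=[C:2](Br)[CH2:8]1` and the endo meta path at `CNC(=O)[C@H:4]1[CH2:1][CH2:5][CH:7]=[C:2](Br)[CH2:8]1`. These products are mirror images, but the hand drawn is arbitrary, and each meta path gives both. The second part is the name: each pairing of ends goes by an exo path and an endo path. Some changes belong to all four. C7-C2 rises to a double bond. C5-C7 drops to a single bond, C2-C8 drops to a single bond, and C4-C1 drops to a single bond. At each transition state the reacting atoms form a ring of six atoms, and the amide carbonyl group is s-cis to the reacting C4-C1 double bond.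

Three questions are open. How long are the two new bonds at each transition state? How far have they come? How high is each barrier?

Throughout, bond orders are Wiberg bond orders in the IAO basis, at B3LYP-D3(BJ)/def2-SVP. Begin with the endo para path, where C5 meets C4 and C8 meets C1. Its saddle point shows C5-C4 at 2.43 Å and C8-C1 at 2.13 Å at the transition state of the endo para path, with a synchronicity of 0.79 at the transition state of the endo para path. On average the two forming bonds stand at 35% of their change in bond order at the transition state of the endo para path.

The exo para path pairs the same atoms. The optimised structure has C5-C4 at 2.45 Å and C8-C1 at 2.10 Å at the transition state of the exo para path, with a synchronicity of 0.78 at the transition state of the exo para path. On average the two forming bonds stand at 35% of their change in bond order at the transition state of the exo para path.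

The exo meta path brings C5 to C1 and C8 to C4. In the calculation its saddle point has C5-C1 at 2.14 Å and C8-C4 at 2.39 Å at the transition state of the exo meta path, with a synchronicity of 0.85 at the transition state of the exo meta path. On average the two forming bonds stand at 35% of their change in bond order at the transition state of the exo meta path.

The endo meta path joins those atoms too. Its computed structure shows C5-C1 at 2.15 Å and C8-C4 at 2.38 Å at the transition state of the endo meta path, with a synchronicity of 0.84 at the transition state of the endo meta path. On average the two forming bonds stand at 35% of their change in bond order at the transition state of the endo meta path.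

Now the heights. Barriers are counted from the separated molecules; unless something else is named they are given in electronic energy, in the gas phase, at ωB97M-V/def2-TZVP//B3LYP-D3(BJ)/def2-SVP. For the para pairing the calculation gives a barrier on the endo para path of 17.8 kcal/mol in electronic energy above the separated molecules at ωB97M-V/def2-TZVP//B3LYP-D3(BJ)/def2-SVP in the gas phase. Beside it stands a barrier on the exo para path of 16.3 kcal/mol in electronic energy above the separated molecules at ωB97M-V/def2-TZVP//B3LYP-D3(BJ)/def2-SVP in the gas phase. With the ends swapped, the meta pairing brings a barrier on the exo meta path of 16.6 kcal/mol in electronic energy above the separated molecules at ωB97M-V/def2-TZVP//B3LYP-D3(BJ)/def2-SVP in the gas phase. The remaining path comes to a barrier on the endo meta path of 17.6 kcal/mol in electronic energy above the separated molecules at ωB97M-V/def2-TZVP//B3LYP-D3(BJ)/def2-SVP in the gas phase.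

How do the two exo paths stand to each other? The barrier in electronic energy above the separated molecules at ωB97M-V/def2-TZVP//B3LYP-D3(BJ)/def2-SVP in the gas phase of the exo para path and that of the exo meta path lie 0.3 kcal/mol apart, which counts as about the same. The exo para path and the exo meta path lie too close to name a winner. And the para pair? From the exo para path to the endo para path the barrier in electronic energy above the separated molecules at ωB97M-V/def2-TZVP//B3LYP-D3(BJ)/def2-SVP in the gas phase goes up by 1.5 kcal/mol, from 16.3 kcal/mol to 17.8 kcal/mol. Between the two endo paths, the barrier in electronic energy above the separated molecules at ωB97M-V/def2-TZVP//B3LYP-D3(BJ)/def2-SVP in the gas phase on the endo meta path, 17.6 kcal/mol, and that on the endo para path, 17.8 kcal/mol, are about the same. Across all four the calculation finds a range of 1.5 kcal/mol between the lowest and the highest value of the barrier in electronic energy above the separated molecules at ωB97M-V/def2-TZVP//B3LYP-D3(BJ)/def2-SVP in the gas phase in the series.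

What sets the transition states apart? Take their position on the path first: the transition state is early in all four paths. Which of the two new bonds has come further on the exo para path? Here at the transition state of the exo para path, C8-C1 is further along than C5-C4.

How do the two sides compare once the rings have closed? In rising order of the reaction energy in electronic energy between the separate, relaxed molecules of the two sides at ωB97M-V/def2-TZVP//B3LYP-D3(BJ)/def2-SVP in the gas phase: the endo para path, -48.7 kcal/mol, and the exo para path, -48.7 kcal/mol, and the endo meta path, -48.5 kcal/mol, and the exo meta path, -48.5 kcal/mol, about the same.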